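`CCC[C:5]#[N+:6][C-:2](C)[CH:7]=[CH2:8]`

Student: What happens, bond by bond, when this open chain closes to a ring?

Tutor: Start with the bond that has to be made, C5-C8, and read it off the step as drawn: `CCC[C:5]#[N+:6][C-:2](C)[CH:7]=[CH2:8]>>CCC[C:5]1=[N:6][C:2](C)=[CH:7][CH2:8]1`. That is the one bond that forms, and the drawing has no bond that breaks. The multiple bonds change their places around it. C7-C8 drops to a single bond. C2-C7 rises to a double bond. The carbon-nitrogen triple bond of the reactant appears as a double bond in the product.

Now go through the atoms slowly. On the left, C5 carries a propyl group and is joined to N6 by the triple bond. N6 is bonded to C2, and C2 holds a methyl group and the vinyl arm made of C7 and C8. N6 has a formal positive charge and C2 a formal negative charge. On the right, both formal charges are gone, the propyl group still stands on C5, and the methyl group still stands on C2. C8 has become a ring methylene group between C5 and C7. The product holds a five-membered ring with one nitrogen in it.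

The step drawn here, read from left to right, is a 1,5-electrocyclisation of a C-vinyl nitrile ylide.

We can now follow the path from the reactant end to the product end, and two conventions come in here. For the energies, unless something else is named, an energy here is an electronic energy at B3LYP-D3(BJ)/def2-SVP in the gas phase and a barrier is counted from the minimum at the reactant end of the path. For the bonds, the bond orders are of Wiberg's kind, in the IAO basis.

Take the pair C5 and C8, the two atoms that the new bond joins. 24% of the way along the stretch of the path in which the bonds change, the electronic energy at B3LYP-D3(BJ)/def2-SVP in the gas phase lies 11.0 kcal/mol above the minimum at the reactant end of the path; C5-C8 measures 2.57 Å (bond order 0.23).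

Where does the transition state lie? The transition state lies at 35% of the stretch of the path in which the bonds change.

How high is it? The climb comes out as an 11.7 kcal/mol barrier at B3LYP-D3(BJ)/def2-SVP in the gas phase, in electronic energy, above the minimum at the reactant end of the path. Beside it stands a 9.3 kcal/mol barrier at ωB97M-V/def2-TZVP//B3LYP-D3(BJ)/def2-SVP in the gas phase, in electronic energy, above the minimum at the reactant end of the path.

How far has C5-C8 come in bond order at that transition state? At the transition state the forming bond stands at 25% of its change in bond order; under 40% counts as early and over 60% as late, so it is early; the per cent of the stretch measures something else, the place on the way.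

And where along the stretch does C5-C8 reach the midpoint of its change? C5-C8 has made half of its change by 53% of the stretch of the path in which the bonds change. The path runs in one stage.

Return now to C5 and C8 for one more look at the pair. 98% of the way along the stretch of the path in which the bonds change, the electronic energy at B3LYP-D3(BJ)/def2-SVP in the gas phase lies 30.7 kcal/mol below the minimum at the reactant end of the path; C5-C8 measures 1.67 Å (bond order 0.95). The path goes on beyond the point at 98% of that stretch: the energy there is still 12.6 kcal/mol above the minimum at the product end of the path. The calculation gives a reaction energy of -43.3 kcal/mol at B3LYP-D3(BJ)/def2-SVP in the gas phase, in electronic energy, between the minima at the two ends of the path. With the geometries unchanged, a better level, ωB97M-V/def2-TZVP, gives this step a reaction energy of -52.6 kcal/mol.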